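`CO[C:5]1=[CH:2]C[CH:1]=[CH:3]1.N#C[C:4]#[CH:7]`

A methoxy group sits on C5, right beside the reacting carbon C2, and a cyano group sits directly on the reacting carbon C4: `CO[C:5]1=[CH:2]C[CH:1]=[CH:3]1.N#C[C:4]#[CH:7]>>CO[C:5]1=[CH:3][C@H:1]2C[C@@H:2]1[CH:7]=[C:4]2C#N`. As drawn, from left to right, this step is a Diels-Alder reaction with an alkyne as the dienophile.

The left side holds two molecules. The diene `CO[C:5]1=[CH:2]C[CH:1]=[CH:3]1` is a methoxy-substituted cyclopentadiene, a five-membered carbon ring in which C2-C5 and C3-C1 are the double bonds and C5-C3 is the single bond between them. C1 and C2 are the ends of the diene, each carrying one hydrogen, and an unlabelled methylene carbon joins them. The alkyne `[CH:7]#[C:4]C#N` is cyanoacetylene, with C7-C4 as its triple bond and one hydrogen on C7. The right side holds one molecule, `CO[C:5]1=[CH:3][C@H:1]2C[C@@H:2]1[CH:7]=[C:4]2C#N`, a bicyclic compound in which that methylene carbon is a one-atom bridge between C1 and C2.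

Two bonds are new in the product: C2-C7 and C1-C4. The carbon beside the methoxy-bearing C5 is thus tied to the hydrogen-bearing end of the alkyne, and C1 to the cyano-bearing end. C2-C5 drops to a single bond, C3-C1 drops to a single bond, and C5-C3 rises to a double bond. C7-C4 is a double bond on the product side. C1 and C2 are drawn as stereocentres in the product.

For both reaction energies the reactant side's energy is taken off the product side's: a difference between the separate, relaxed molecules of the two sides; geometries, harmonic frequencies and energies are all computed at B3LYP-D3(BJ)/def2-SVP in the gas phase; the class is one in which two molecules become one; 298.15 K, every species an ideal gas at 1 atm. In electronic energy the reaction energy is -39.8 kcal/mol, in free energy -23.0 kcal/mol: this step's correction comes to +16.8 kcal/mol. By itself the entropy term is +13.3 kcal/mol: of two molecules' translation and rotation only one molecule's is left in the product; the rest of the correction, +3.5 kcal/mol, is zero-point energy and thermal enthalpy. Across all classes, over 22,021 computed steps in which two molecules become one (none larger than 28 non-hydrogen atoms), the corrections centre on a median of +18.1 kcal/mol, with four in five between +16.1 kcal/mol and +19.7 kcal/mol; so a step of no known class is estimated by its electronic reaction energy plus 18.1 kcal/mol, with 2.0 kcal/mol as the margin. That count is mostly of cycloadditions, though, and a whole class of any kind can lie outside its margin, often at about 15 kcal/mol. Within the class, over 121 counted steps, the correction has its median at +16.6 kcal/mol; +15.6 kcal/mol to +19.0 kcal/mol holds four of five; the step told here stands inside that range. To estimate the reaction energy in free energy of a further step of this class, add 16.6 kcal/mol to its electronic reaction energy and allow 2.4 kcal/mol, that range's farthest reach from its median; both margins are on the correction between the two kinds of energy, neither on the level's own error. Worked on this step, the rule by the count of molecules gives -21.7 kcal/mol; computed: -23.0 kcal/mol; 1.3 kcal/mol apart, inside the count's margin of 2.0 kcal/mol. By the class's rule the estimate is -39.8 kcal/mol plus 16.6 kcal/mol, or -23.2 kcal/mol: a gap of 0.2 kcal/mol to the computed -23.0 kcal/mol, inside that rule's margin of 2.4 kcal/mol; of the two the class's rule lands nearer.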